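`FC(F)[CH2:8][OH:9].CC(C)[C:4](C)=[O:6]`

In the alcohol, C8 carries the hydroxyl oxygen O9 and the hydrogen H8, and it is joined to a carbon bearing two fluorines. In the ketone, the carbonyl carbon C4 is double-bonded to O6 and carries a methyl group and an isopropyl group. The reaction as drawn is `FC(F)[CH2:8][OH:9].CC(C)[C:4](C)=[O:6]>>FC(F)[CH:8]=[O:9].CC(C)[C@@H:4](C)[OH:6]`. The step drawn here, read from left to right, is an uncatalysed transfer of two hydrogens from an alcohol to a carbonyl group. The H8-C8 and O9-H9 bonds break, and the H8-C4 and H9-O6 bonds form. C8-O9 gains double-bond character, and C4-O6 drops to a single bond.

The forecaster reasoned that the two fluorines would make H8 a poorer hydride. It reasoned that the methyl and isopropyl groups would make C4 a reluctant acceptor. The forecaster thought that both molecules would have to distort considerably. It expected the effects on both sides to push the barrier the unfavourable way. For the reaction energy, the forecaster reasoned that turning the alcohol into an aldehyde and the ketone into an alcohol would be uphill. It argued that a ketone would gain more from its substituents than an aldehyde. The difluoromethyl group should raise the energy of the new aldehyde further.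

The level is ωB97M-V/def2-TZVP//B3LYP-D3(BJ)/def2-SVP in the gas phase, the energies are given in electronic energy and a barrier is counted from the separated molecules, unless something else is named. For the saddle point of this step, the calculation gives a barrier that comes to 33.7 kcal/mol in electronic energy above the separated molecules at ωB97M-V/def2-TZVP//B3LYP-D3(BJ)/def2-SVP in the gas phase. On the barrier: the blind forecast of 42.0 kcal/mol for the barrier in electronic energy above the separated molecules at ωB97M-V/def2-TZVP//B3LYP-D3(BJ)/def2-SVP in the gas phase turned out 8.3 kcal/mol too high.

Zero-point energy is the vibrational energy that a molecule keeps even at absolute zero. Including this term gives a barrier that comes to 30.8 kcal/mol in electronic energy with zero-point energy above the separated molecules at ωB97M-V/def2-TZVP//B3LYP-D3(BJ)/def2-SVP in the gas phase. The next kind of energy brings a barrier that comes to 30.1 kcal/mol in enthalpy above the separated molecules at ωB97M-V/def2-TZVP//B3LYP-D3(BJ)/def2-SVP in the gas phase. The step to free energy gives a barrier that comes to 43.5 kcal/mol in free energy (harmonic, 1 atm) above the separated molecules at ωB97M-V/def2-TZVP//B3LYP-D3(BJ)/def2-SVP in the gas phase. The treatment of the low modes enters with a barrier that comes to 44.4 kcal/mol in free energy (low modes after Grimme, 1 atm) above the separated molecules at ωB97M-V/def2-TZVP//B3LYP-D3(BJ)/def2-SVP in the gas phase. The standard state comes last, with a barrier that comes to 41.6 kcal/mol in free energy (harmonic, 1 M) above the separated molecules at ωB97M-V/def2-TZVP//B3LYP-D3(BJ)/def2-SVP in the gas phase and a barrier that comes to 42.5 kcal/mol in free energy (low modes after Grimme, 1 M) above the separated molecules at ωB97M-V/def2-TZVP//B3LYP-D3(BJ)/def2-SVP in the gas phase.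

The method can also be varied: level after level on the same structures (the saddle point and the minima on both sides, from B3LYP-D3(BJ)/def2-SVP), the barrier in electronic energy above the separated molecules in the gas phase reads 24.5 kcal/mol at B3LYP-D3(BJ)/def2-SVP, 27.7 kcal/mol at B3LYP-D3(BJ)/6-31G(d), 22.8 kcal/mol at PBE0-D3(BJ)/def2-SVP, 32.4 kcal/mol at ωB97X-D/def2-TZVP and 33.7 kcal/mol at ωB97M-V/def2-TZVP. Taking the levels one at a time, set against B3LYP-D3(BJ)/def2-SVP, B3LYP-D3(BJ)/6-31G(d)//B3LYP-D3(BJ)/def2-SVP raises the barrier, counted from the separated molecules, by 3.2 kcal/mol; both barriers are in electronic energy in the gas phase. In the same comparison, set against B3LYP-D3(BJ)/def2-SVP, PBE0-D3(BJ)/def2-SVP//B3LYP-D3(BJ)/def2-SVP lowers the barrier, counted from the separated molecules, by 1.7 kcal/mol; both barriers are in electronic energy in the gas phase. Finally, set against B3LYP-D3(BJ)/def2-SVP, ωB97X-D/def2-TZVP//B3LYP-D3(BJ)/def2-SVP raises the barrier, counted from the separated molecules, by 7.9 kcal/mol; both barriers are in electronic energy in the gas phase.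

Continuum solvent models close the survey of the barrier: at B3LYP-D3(BJ)/def2-SVP, in electronic energy, a conductor-like polarizable continuum model of acetonitrile in place of the gas phase raises the barrier, counted from the separated molecules, by 2.6 kcal/mol, while at B3LYP-D3(BJ)/def2-SVP, in electronic energy, the SMD (solvation model based on density) continuum model of acetonitrile in place of the gas phase raises the barrier, counted from the separated molecules, by 1.9 kcal/mol. For the second solvent, at B3LYP-D3(BJ)/def2-SVP, in electronic energy, a conductor-like polarizable continuum model of toluene in place of the gas phase raises the barrier, counted from the separated molecules, by 1.5 kcal/mol, while at B3LYP-D3(BJ)/def2-SVP, in electronic energy, the SMD (solvation model based on density) continuum model of toluene in place of the gas phase raises the barrier, counted from the separated molecules, by 1.4 kcal/mol.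

The path ends with a 14.1 kcal/mol reaction energy in electronic energy between the minima at the two ends of the path at ωB97M-V/def2-TZVP//B3LYP-D3(BJ)/def2-SVP in the gas phase. The same path also carries a 13.9 kcal/mol reaction energy in electronic energy between the minima at the two ends of the path at B3LYP-D3(BJ)/def2-SVP in the gas phase. The step also has a 12.6 kcal/mol reaction energy in electronic energy between the separate, relaxed molecules of the two sides at ωB97M-V/def2-TZVP//B3LYP-D3(BJ)/def2-SVP in the gas phase. The blind forecast of 7.0 kcal/mol for the reaction energy in electronic energy between the separate, relaxed molecules of the two sides at ωB97M-V/def2-TZVP//B3LYP-D3(BJ)/def2-SVP in the gas phase turned out 5.6 kcal/mol too low.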